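Start with the drawing, `CNC(=O)[C:5]([CH2:3][O:6][CH:1]=[CH2:7])=[CH2:9]>>CNC(=O)[C:5](=[CH2:3])[CH2:9][CH2:7][CH:1]=[O:6]`, and look at which groups sit on the reacting atoms. C5 carries the amide group, with a methyl group on its nitrogen. C3 and C9 are bare methylene carbons, O6 links C3 to C1, and C1 and C7 form a vinyl group with nothing further on it. Which bonds change? C7-C9 forms and O6-C3 breaks. C1-O6 rises to a double bond and C3-C5 rises to a double bond, while C7-C1 drops to a single bond and C5-C9 drops to a single bond. The step drawn here, read from left to right, is a Claisen-type [3,3]-sigmatropic rearrangement of an allyl vinyl or allyl aryl ether, sulfide or amine. At the transition state the reacting atoms form a ring of six atoms, a boat.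

How high should the climb be? The forecaster reasoned that the amide group on C5 should ease it slightly. The forecaster argued that a boat should cost more than a chair, and that the bare vinyl end should offer nothing in return. And what should the step release? The forecaster reasoned that trading a carbon-oxygen single bond and a carbon-carbon double bond for a carbon-oxygen double bond and a carbon-carbon single bond should release energy, and that losing the conjugation of the vinyl ether should be a small penalty.

So how high is the climb in the calculation? One convention first: energies are given in electronic energy at ωB97M-V/def2-TZVP//B3LYP-D3(BJ)/def2-SVP in the gas phase, unless something else is named, and a barrier is counted from the reactant at its lowest located minimum. The calculation gives a 35.6 kcal/mol barrier in electronic energy above the reactant at its lowest located minimum at ωB97M-V/def2-TZVP//B3LYP-D3(BJ)/def2-SVP in the gas phase. The blind forecast of 34.0 kcal/mol for the barrier in electronic energy above the reactant at its lowest located minimum at ωB97M-V/def2-TZVP//B3LYP-D3(BJ)/def2-SVP in the gas phase came out 1.6 kcal/mol too low, which counts as a hit.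

Now change the kind of energy. Zero-point energy is the vibrational energy that a molecule keeps even in its lowest state. With that term you get a 33.9 kcal/mol barrier in electronic energy with zero-point energy above the reactant at its lowest located minimum at ωB97M-V/def2-TZVP//B3LYP-D3(BJ)/def2-SVP in the gas phase. Enthalpy comes next, with a 33.6 kcal/mol barrier in enthalpy above the reactant at its lowest located minimum at ωB97M-V/def2-TZVP//B3LYP-D3(BJ)/def2-SVP in the gas phase. Free energy brings a 34.9 kcal/mol barrier in free energy (harmonic, 1 atm) above the reactant at its lowest located minimum at ωB97M-V/def2-TZVP//B3LYP-D3(BJ)/def2-SVP in the gas phase. And the treatment of low modes? There you read a 34.5 kcal/mol barrier in free energy (low modes after Grimme, 1 atm) above the reactant at its lowest located minimum at ωB97M-V/def2-TZVP//B3LYP-D3(BJ)/def2-SVP in the gas phase. The standard state is the last switch, and you arrive at a 34.9 kcal/mol barrier in free energy (harmonic, 1 M) above the reactant at its lowest located minimum at ωB97M-V/def2-TZVP//B3LYP-D3(BJ)/def2-SVP in the gas phase and a 34.5 kcal/mol barrier in free energy (low modes after Grimme, 1 M) above the reactant at its lowest located minimum at ωB97M-V/def2-TZVP//B3LYP-D3(BJ)/def2-SVP in the gas phase.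

Now keep the geometries and change the method. The barrier in electronic energy above the reactant at its lowest located minimum in the gas phase, always with the saddle point and the minima on both sides as optimised at B3LYP-D3(BJ)/def2-SVP, comes to 30.6 kcal/mol at B3LYP-D3(BJ)/def2-SVP, 28.7 kcal/mol at B3LYP-D3(BJ)/def2-TZVP, 37.0 kcal/mol at M06-2X/def2-TZVP, 31.8 kcal/mol at PBE0-D3(BJ)/def2-TZVP and 35.6 kcal/mol at ωB97M-V/def2-TZVP. Take the shifts one at a time. In electronic energy in the gas phase, the change from B3LYP-D3(BJ)/def2-SVP to B3LYP-D3(BJ)/def2-TZVP//B3LYP-D3(BJ)/def2-SVP lowers the barrier, counted from the reactant at its lowest located minimum, by 1.9 kcal/mol. Next, in electronic energy in the gas phase, the change from B3LYP-D3(BJ)/def2-SVP to PBE0-D3(BJ)/def2-TZVP//B3LYP-D3(BJ)/def2-SVP raises the barrier, counted from the reactant at its lowest located minimum, by 1.2 kcal/mol. Then, in electronic energy in the gas phase, the change from B3LYP-D3(BJ)/def2-SVP to M06-2X/def2-TZVP//B3LYP-D3(BJ)/def2-SVP raises the barrier, counted from the reactant at its lowest located minimum, by 6.4 kcal/mol.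

What does a continuum around the molecule do? Going from the gas phase to a conductor-like polarizable continuum model of toluene at B3LYP-D3(BJ)/def2-SVP, in electronic energy, moves the barrier, counted from the reactant at its lowest located minimum, by 0.6 kcal/mol, which counts as about the same. Next, going from the gas phase to the SMD (solvation model based on density) continuum model of toluene at B3LYP-D3(BJ)/def2-SVP, in electronic energy, lowers the barrier, counted from the reactant at its lowest located minimum, by 1.2 kcal/mol. Finally, going from the gas phase to the SMD (solvation model based on density) continuum model of acetonitrile at B3LYP-D3(BJ)/def2-SVP, in electronic energy, lowers the barrier, counted from the reactant at its lowest located minimum, by 1.4 kcal/mol.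

Where does the step lead? The path closes with a reaction energy of -16.4 kcal/mol in electronic energy between the minima at the two ends of the path at B3LYP-D3(BJ)/def2-SVP in the gas phase. You also find a reaction energy of -18.1 kcal/mol in electronic energy between the minima at the two ends of the path at ωB97M-V/def2-TZVP//B3LYP-D3(BJ)/def2-SVP in the gas phase. The calculation arrives at a reaction energy of -18.0 kcal/mol in electronic energy between the separate, relaxed molecules of the two sides at ωB97M-V/def2-TZVP//B3LYP-D3(BJ)/def2-SVP in the gas phase. The blind forecast of -19.0 kcal/mol for the reaction energy in electronic energy between the separate, relaxed molecules of the two sides at ωB97M-V/def2-TZVP//B3LYP-D3(BJ)/def2-SVP in the gas phase came out 1.0 kcal/mol too low, which counts as a hit.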